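`C[C:1]1=[N+:5]([O-:2])CCC1.CO[C:8]#[C:3]C`

Two bonds have to be made here, C1-C3 and O2-C8, and the drawing shows where they go: `C[C:1]1=[N+:5]([O-:2])CCC1.CO[C:8]#[C:3]C>>CO[C:8]1=[C:3](C)[C@:1]2(C)CCC[N:5]2[O:2]1`. Nothing is cut outright. C1-N5 drops to a single bond, and C3-C8 goes from a triple bond to a double bond.

Read the left-hand partner atom by atom. C1 carries a methyl group and is double-bonded to N5, and three methylene groups link N5 back to C1 to close the ring. N5 bears the positive charge and O2, attached to it, bears the negative one. On the other partner, C8 carries the methoxy group and C3 carries a methyl group, so the two ends of the triple bond are different. For anyone planning this coupling, the drawing settles the connectivity: C1 goes to the carbon with the methyl group, and O2 goes to the carbon with the methoxy group. The new ring runs from C1 through N5, O2, C8 and C3 and back to C1. C1 ends up bonded to four different groups: its methyl group, a ring methylene, N5 and C3. The drawn product has two five-membered rings that share one bond.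

The step drawn here, read from left to right, is a 1,3-dipolar cycloaddition of a nitrone to an alkyne.

For the numbers, the level is B3LYP-D3(BJ)/def2-SVP in the gas phase, the energies are given in electronic energy and a barrier is counted from the complex of the two partners, unless something else is named. Likewise, the bond orders are of Wiberg's kind, in the IAO basis and the charges are IAO charges.

How long are C1-C3 and O2-C8 on the climb? In the calculation, 4% into the stretch of the path in which the bonds change, the electronic energy at B3LYP-D3(BJ)/def2-SVP in the gas phase stands at 12.3 kcal/mol above the complex of the two partners; C1-C3 is 2.64 Å long (bond order 0.05), O2-C8 is 2.51 Å long (0.07).

Where does the transition state lie? The transition state is reached at 36% of the stretch of the path in which the bonds change.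

Early or late, then? Early or late is judged here by the bond orders: on average the two forming bonds have come 29% of their way at the transition state (early under 40%, late over 60%), which makes it early; the place on the way, in per cent of the stretch, is a second measure.

How high is that transition state? The calculation finds a 20.4 kcal/mol barrier above the complex of the two partners, in electronic energy at B3LYP-D3(BJ)/def2-SVP in the gas phase. Beside it stands a 22.4 kcal/mol barrier above the complex of the two partners, in electronic energy at ωB97M-V/def2-TZVP//B3LYP-D3(BJ)/def2-SVP in the gas phase.

Along the path the bonds change in one stage.

What do C1-C3 and O2-C8 look like on the other side of the transition state? The calculation has it that 76% into the stretch of the path in which the bonds change, the electronic energy at B3LYP-D3(BJ)/def2-SVP in the gas phase stands at 8.3 kcal/mol below the complex of the two partners; C1-C3 is 1.73 Å long (bond order 0.84), O2-C8 is 1.70 Å long (0.74).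

The point at 76% of that stretch is not the path's end: its energy stands 33.0 kcal/mol above the minimum at the product end of the path. For the step as a whole, the calculation gives a reaction energy of -41.3 kcal/mol between the minima at the two ends of the path, in electronic energy at B3LYP-D3(BJ)/def2-SVP in the gas phase.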